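At the reactant end nothing has yet been joined, and a sceptic takes stock of what the drawings alone allow. One partner is `O[C:7](O)=[O:6]`, in which C7 carries two hydroxyl groups and a double bond to O6. The other is `N/[CH:8]=[CH:9]\O`, in which C8 bears the amino group, C9 bears a hydroxyl group, and a double bond links the two carbons. The product is `N[C@@H:8]1[O:6][C:7](O)(O)[C@@H:9]1O`, a ring of four atoms: C8, O6, C7 and C9.

What has to change can be read off by comparing the two sides. C7-C9 forms. O6-C8 forms. C9-C8 drops to a single bond, and C7-O6 drops to a single bond as well. The four reacting atoms make up the ring of the transition state.

The drawings stop there, and the open questions begin. Do the two new bonds close in one go, or one after the other? Where along the path does the transition state lie? How high is the barrier, and does a second level of theory give the same height?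

None of this can be discussed until the terms are fixed. For the energies, barriers are counted from the complex of the two partners; unless something else is named they are given in electronic energy, in the gas phase, at B3LYP-D3(BJ)/def2-SVP. For the bonds, by bond order is meant the Wiberg bond order in the IAO basis.

The point to inspect next is the top of the path, and what needs to be known there is how long each of the two new bonds is and what bond order each has. By the calculation, 50% into the stretch of the path in which the bonds change, the electronic energy at B3LYP-D3(BJ)/def2-SVP in the gas phase stands at 39.5 kcal/mol above the complex of the two partners; C7-C9 is 1.64 Å long (bond order 0.73), O6-C8 is 2.45 Å long (0.08).

A single point is a snapshot, and a sceptic wants the sequence over the whole path as well. On that the calculation finds that along the path C7-C9 changes before O6-C8.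

Now the height itself. The calculation gives a barrier of 39.5 kcal/mol in electronic energy above the complex of the two partners at B3LYP-D3(BJ)/def2-SVP in the gas phase. One method is one opinion. A second energy on the same geometries yields a barrier of 35.2 kcal/mol in electronic energy above the complex of the two partners at ωB97M-V/def2-TZVP//B3LYP-D3(BJ)/def2-SVP in the gas phase.

What remains to be known is the state of the ring near the product end. The things to look at are again the two new bonds, and the energy at which the system stands there. By the calculation, 98% into the stretch of the path in which the bonds change, the electronic energy at B3LYP-D3(BJ)/def2-SVP in the gas phase stands at 23.6 kcal/mol above the complex of the two partners; C7-C9 is 1.53 Å long (bond order 0.92), O6-C8 is 1.63 Å long (0.71).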